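Start with the drawn structures. The diene is `Cl[c:6]1[cH:9][cH:4][cH:3]o1`, a five-membered ring with one oxygen atom in it. Chlorine sits on C6, one of the two ring carbons next to that oxygen; the other, C3, carries only hydrogen. C9 and C4 are the two remaining ring carbons. The partner is `C/[CH:2]=[CH:5]/C=O`, an alkene with a methyl group on C2 and an aldehyde group on C5, the two groups trans across the double bond.

The product `C[C@H:2]1[C@H:5](C=O)[C@H:3]2[CH:4]=[CH:9][C@:6]1(Cl)O2` tells which ends meet. The chlorine-bearing carbon joins the methyl-bearing carbon, and C6-C2 forms. The unsubstituted ring carbon joins the carbon with the aldehyde group, and C3-C5 forms. Inside the old diene, C6-C9 drops to a single bond and C4-C3 drops to a single bond, while C9-C4 rises to a double bond. In the alkene, C2-C5 drops to a single bond. The oxygen atom ends up as a bridge between C6 and C3, so the product is bicyclic, with chlorine at a bridgehead.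

At the saddle point the reacting atoms form a ring of six atoms, the approach is exo and the enal is s-cis. The saddle point and the minima on both sides were optimised at B3LYP-D3(BJ)/def2-SVP, and every other level was applied as a single point to those same structures.

How high is the climb from the two separate molecules, and what does the product give back? A word on conventions comes before any energy: what follows is electronic energy at B3LYP-D3(BJ)/def2-SVP in the gas phase wherever nothing else is named, with each barrier counted from the separated molecules. For the geometry's own level the result is a barrier of 16.9 kcal/mol in electronic energy above the separated molecules at B3LYP-D3(BJ)/def2-SVP in the gas phase. The product side comes with a -8.7 kcal/mol reaction energy in electronic energy between the separate, relaxed molecules of the two sides at B3LYP-D3(BJ)/def2-SVP in the gas phase.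

What does each of the other levels make of this one saddle point? Keep the name and change the basis set: the answer is a barrier of 21.6 kcal/mol in electronic energy above the separated molecules at B3LYP-D3(BJ)/def2-TZVP//B3LYP-D3(BJ)/def2-SVP in the gas phase, and going from B3LYP-D3(BJ)/def2-SVP to B3LYP-D3(BJ)/def2-TZVP//B3LYP-D3(BJ)/def2-SVP, in electronic energy in the gas phase, raises the barrier, counted from the separated molecules, by 4.7 kcal/mol. The accompanying balance is a -3.6 kcal/mol reaction energy in electronic energy between the separate, relaxed molecules of the two sides at B3LYP-D3(BJ)/def2-TZVP//B3LYP-D3(BJ)/def2-SVP in the gas phase.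

Next in line is M06-2X/6-311+G(d,p). Here the calculation finds a barrier of 18.4 kcal/mol in electronic energy above the separated molecules at M06-2X/6-311+G(d,p)//B3LYP-D3(BJ)/def2-SVP in the gas phase, and going from B3LYP-D3(BJ)/def2-SVP to M06-2X/6-311+G(d,p)//B3LYP-D3(BJ)/def2-SVP, in electronic energy in the gas phase, raises the barrier, counted from the separated molecules, by 1.5 kcal/mol. Beside it stands a -13.8 kcal/mol reaction energy in electronic energy between the separate, relaxed molecules of the two sides at M06-2X/6-311+G(d,p)//B3LYP-D3(BJ)/def2-SVP in the gas phase.

Then M06-2X/def2-TZVP, which yields a barrier of 21.6 kcal/mol in electronic energy above the separated molecules at M06-2X/def2-TZVP//B3LYP-D3(BJ)/def2-SVP in the gas phase. Set against the starting level, going from B3LYP-D3(BJ)/def2-SVP to M06-2X/def2-TZVP//B3LYP-D3(BJ)/def2-SVP, in electronic energy in the gas phase, raises the barrier, counted from the separated molecules, by 4.6 kcal/mol. Its product side shows a -9.8 kcal/mol reaction energy in electronic energy between the separate, relaxed molecules of the two sides at M06-2X/def2-TZVP//B3LYP-D3(BJ)/def2-SVP in the gas phase.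

That leaves ωB97X-D/def2-TZVP, with a barrier of 24.1 kcal/mol in electronic energy above the separated molecules at ωB97X-D/def2-TZVP//B3LYP-D3(BJ)/def2-SVP in the gas phase and a -10.2 kcal/mol reaction energy in electronic energy between the separate, relaxed molecules of the two sides at ωB97X-D/def2-TZVP//B3LYP-D3(BJ)/def2-SVP in the gas phase. As for the shift, going from B3LYP-D3(BJ)/def2-SVP to ωB97X-D/def2-TZVP//B3LYP-D3(BJ)/def2-SVP, in electronic energy in the gas phase, raises the barrier, counted from the separated molecules, by 7.2 kcal/mol.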